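Two molecules are drawn: a vinyl sulfide, whose carbon-carbon double bond bears a methylthio group, and a peracid, an acetyl group joined to an oxygen-oxygen-hydrogen chain. The products are a three-membered ring of two carbons and one oxygen, and acetic acid.

`CS[CH:7]=[CH2:6].C[C:5](=[O:2])[O:9][OH:8]>>CS[C@@H:7]1[CH2:6][O:8]1.C[C:5]([OH:2])=[O:9]`

In the drawing C6-O8, C7-O8 and H8-O2 form, while O8-H8 and O8-O9 break.

Partner A is `[CH2:6]=[CH:7]SC`, which bears C6 and C7, and partner B is `C[C:5](=[O:2])[O:9][OH:8]`, which bears O2, C5, O8, O9 and H8. For both partners, where the path begins and where it ends, the molecules lie side by side in one complex.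

Bond by bond, the Wiberg order (IAO basis, at B3LYP-D3(BJ)/def2-SVP) at the reactant end of the path, then at the transition state, then at the product end: C6-O8 0.00, 0.37, 0.92; C7-O8 0.00, 0.13, 0.90; H8-O2 0.06, 0.12, 0.73; O8-H8 0.78, 0.74, 0.12; O8-O9 0.97, 0.52, 0.00; O9-C5 1.10, 1.32, 1.74; C6-C7 1.89, 1.52, 0.99; C5-O2 1.74, 1.58, 1.14.

O8-O9 is the bond between the two oxygens of the peracid, and O8-H8 is the bond from the outer oxygen to its hydrogen. In the calculation, among the bonds that form or break the one furthest along at the transition state is O8-O9, which breaks, at 47% of its change in bond order; the one least far along is O8-H8, which breaks, at 6%.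

In e, and once more in the order reactant end of the path, transition state, product end, the named atoms bear these IAO charges, at B3LYP-D3(BJ)/def2-SVP: C6 -0.34, -0.22, -0.07; C7 -0.24, -0.22, -0.03; O8 -0.33, -0.38, -0.39; H8 0.35, 0.34, 0.34; O9 -0.16, -0.32, -0.49; C5 0.52, 0.52, 0.53; O2 -0.46, -0.53, -0.48.

O9 is the peracid oxygen bonded to the acetyl carbon C5, and in the drawn product it is the carbonyl oxygen of acetic acid. By the computed charges, on the way to the transition state O9 has become more negative by 0.16 e: the largest such shift among the named atoms.

C6 is the methylene end of the vinyl group, the alkene carbon that stands away from sulfur. At that end of the double bond, the largest shift toward positive charge among the named atoms on the way to the transition state is C6's: 0.12 e.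

The vinyl sulfide, with its sulfur and methyl group, counts as one unit beside the peracid. At the saddle point, partner A as a whole bears a net charge of +0.33 e at the transition state: it has given up that much negative charge to the other partner.

The Wiberg orders of an atom's own changing bonds, summed at the reactant end of the path, then at the transition state, then at the product end: O9 (O8-O9 and O9-C5): 2.07, 1.84, 1.74, with a value at the transition state that is neither its lowest nor its highest by as much as 0.10; C6 (C6-O8 and C6-C7): 1.89, 1.89, 1.91, with less than 0.10 between the three.

For the passage of O8 from the peracid to the alkene carbons the calculation finds a barrier of 22.7 kcal/mol in electronic energy above the separated molecules at ωB97M-V/def2-TZVP//B3LYP-D3(BJ)/def2-SVP in the gas phase.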